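`C/[N:6]=[N+:3](\C)[N-:7]C(=O)C(F)(F)F.Br[C:5]#[CH:8]>>C[N:6]1[N:3](C)[N:7](C(=O)C(F)(F)F)[CH:8]=[C:5]1Br`

`C/[N:6]=[N+:3](\C)[N-:7]c1ccccc1F.Br[C:5]#[CH:8]>>C[N:6]1[N:3](C)[N:7](c2ccccc2F)[CH:8]=[C:5]1Br`

One class holds both reactions shown: taken from left to right as drawn, either one is a 1,3-dipolar cycloaddition of an azimine to an alkyne.

The trifluoroacetyl member and the 2-fluorophenyl member share one alkyne, with bromine on C5 and hydrogen on C8, and one azimine chain, N6-N3-N7, with a methyl group on N6 and a methyl group on N3. On the left-hand side of each reaction stand two separate molecules: the azimine, in which N6-N3 is drawn as a double bond, N3 carries a formal positive charge and N7 a formal negative charge, and the alkyne, in which C5-C8 is drawn as a triple bond. On the right-hand side stands one uncharged molecule with a ring of five atoms: N6, N3, N7, C8 and C5. Two bonds are present there that the left-hand side lacks: N6-C5 forms and N7-C8 forms. N6-N3 drops to a single bond, and C5-C8 is drawn as a double bond. No connection between two atoms is gone.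

The one group that is changed is the substituent on N7. In the trifluoroacetyl member it is bonded through its carbonyl carbon, and its three fluorine atoms stand on the carbon beyond that. In the 2-fluorophenyl member it is bonded through a ring carbon, and its fluorine stands on the neighbouring ring carbon. On both sides the group sits directly on N7, an atom of the new bond N7-C8; on the right-hand side N7 is a ring atom.

Lower means more negative or less positive, and a lower member is named only where the two differ by more than 1.0 kcal/mol; gas phase and electronic energy are common to the four reaction energies; structures are not part of the comparison: reactants and products are those optimised at B3LYP-D3(BJ)/def2-SVP for both levels; both reaction energies are defined alike: the difference between the separate, relaxed molecules of the two sides, with the left-hand side subtracted.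

The trifluoroacetyl member's reaction energy at B3LYP/def2-SVP amounts to -61.0 kcal/mol, the 2-fluorophenyl member's to -53.5 kcal/mol; the difference comes to 7.5 kcal/mol, and the lower value belongs to the trifluoroacetyl member.

At B3LYP-D3(BJ)/def2-SVP the reaction energy of the trifluoroacetyl member is -69.0 kcal/mol and that of the 2-fluorophenyl member -61.8 kcal/mol; the trifluoroacetyl member's reaction energy is the lower of the two, by 7.2 kcal/mol.

On paper, the 2-fluorophenyl member's reaction forwards and the trifluoroacetyl member's backwards add up to an exchange, whose energy is the 2-fluorophenyl member's reaction energy less the trifluoroacetyl member's.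

On going from B3LYP/def2-SVP to B3LYP-D3(BJ)/def2-SVP the reaction energy of the trifluoroacetyl member shifts by -8.0 kcal/mol, the one of the 2-fluorophenyl member by -8.3 kcal/mol: the difference goes from +7.5 kcal/mol to +7.2 kcal/mol, a change of 0.3 kcal/mol.

For 590 counted pairs from 390 reactions of the class, the median sizes are 8.0 kcal/mol for the shift of a reaction energy and 0.5 kcal/mol for the change of a difference; in eight pairs out of ten the change stays at 0.9 kcal/mol or less; 477 pairs can be ranked at B3LYP/def2-SVP, and at B3LYP-D3(BJ)/def2-SVP the ranking is unchanged in 439, reversed in none and lost, as too close, in 38; this pair is one of the pairs counted for the class.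

If a further pair from the class is to be judged, no correction is applied: the difference at B3LYP/def2-SVP is taken over at B3LYP-D3(BJ)/def2-SVP, and eight times out of ten that misses by 0.9 kcal/mol or less; the lower member stays the lower in 439 of 477 pairs that can be ranked; for a single reaction energy the median shift is 8.0 kcal/mol: at least twice a difference's 0.5 kcal/mol; the 0.9 kcal/mol reflects how the differences scatter, not how accurate either level is.

The rule, applied to this pair, misses by 0.3 kcal/mol, within the 0.9 kcal/mol allowed; the ranking is the same both times: the trifluoroacetyl member lies lower at B3LYP/def2-SVP and at B3LYP-D3(BJ)/def2-SVP.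

How often such an estimate holds was counted on some computed cases of the class; for further cases it may hold less often.

With the geometries unchanged, a better level, ωB97M-V/def2-TZVP, gives reaction energies of -66.3 kcal/mol for the trifluoroacetyl member and -62.8 kcal/mol for the 2-fluorophenyl member.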